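I start with the drawing: `N#CC1CC[C:1](=[O+:8][O-:6])[CH2:2]C1>>N#C[C@H]1CC[C:1]([O:8][OH:6])=[CH:2]C1`. C1 is a ring carbon, and it carries O8 by a double bond as drawn. O8 carries O6, the end oxygen. The formal charges are plus on O8 and minus on O6. C2 stands next to C1 in the ring and carries two hydrogens, and H2 is one of them. The ring has six members and carries a cyano group, which the drawing leaves untouched on the right side.

As drawn, from left to right, this step is a 1,4-shift of a hydrogen from the syn alkyl group of a carbonyl oxide to its end oxygen.

Now I go through the drawn changes, bond by bond. H2-O6 forms. H2-C2 breaks. C2-C1 rises to a double bond. C1-O8 drops to a single bond. On the right, the formal charges are gone.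

That settles the structures. What is open are the energies. How high is the barrier? From where do I count it? What do other levels make of the same geometries? Where does the step lead?

I fix the convention now: energies are given in electronic energy at ωB97M-V/def2-TZVP//B3LYP-D3(BJ)/def2-SVP in the gas phase and a barrier is counted from the reactant at its lowest located minimum, unless something else is named. For this saddle point the calculation finds a barrier that comes to 14.7 kcal/mol in electronic energy above the reactant at its lowest located minimum at ωB97M-V/def2-TZVP//B3LYP-D3(BJ)/def2-SVP in the gas phase.

Next, the starting point of the count. The minimum at the reactant end of the path is a zero of its own, so I count from it as well. That count yields a barrier that comes to 14.7 kcal/mol in electronic energy above the minimum at the reactant end of the path at ωB97M-V/def2-TZVP//B3LYP-D3(BJ)/def2-SVP in the gas phase.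

Now I keep the geometries and change the level. On the geometries optimised at B3LYP-D3(BJ)/def2-SVP, the saddle point's and those of the minima on both sides, the barrier in electronic energy above the reactant at its lowest located minimum in the gas phase comes to 15.1 kcal/mol at B3LYP-D3(BJ)/def2-SVP, 16.7 kcal/mol at M06-2X/6-31G(d), 15.0 kcal/mol at ωB97X-D/def2-SVP and 14.7 kcal/mol at ωB97M-V/def2-TZVP.

I set these levels against the one that made the geometries, one at a time. With B3LYP-D3(BJ)/def2-SVP as the reference, M06-2X/6-31G(d)//B3LYP-D3(BJ)/def2-SVP gives a barrier, counted from the reactant at its lowest located minimum, that is 1.6 kcal/mol higher, in electronic energy in the gas phase. The next comparison uses the same reference. With B3LYP-D3(BJ)/def2-SVP as the reference, ωB97X-D/def2-SVP//B3LYP-D3(BJ)/def2-SVP moves the barrier, counted from the reactant at its lowest located minimum, by no more than 0.1 kcal/mol, in electronic energy in the gas phase: the two values count as about the same.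

One question remains, and it concerns the far end of the path, where the former H2 sits on O6. The step shows a reaction energy that comes to -19.0 kcal/mol in electronic energy between the minima at the two ends of the path at B3LYP-D3(BJ)/def2-SVP in the gas phase. The step has a reaction energy that comes to -21.7 kcal/mol in electronic energy between the minima at the two ends of the path at ωB97M-V/def2-TZVP//B3LYP-D3(BJ)/def2-SVP in the gas phase.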